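First look at the structures, before any number: `Br/[CH:9]=[CH:4]/[CH:5]=[CH2:7].O=C1OCC[C:6]1=[CH2:8]>>O=C1OCC[C@@:6]12[C@@H:9](Br)[CH:4]=[CH:5][CH2:7][CH2:8]2`. The forecaster's first thought was that the two molecules would join across their ends and close a new six-membered ring. As drawn, from left to right, this step is a Diels-Alder reaction. Partner A is `[CH2:7]=[CH:5]/[CH:4]=[CH:9]/Br`, which bears C4, C5, C7 and C9, and partner B is `[CH2:8]=[C:6]1CCOC1=O`, which bears C6 and C8.

C9 carries the bromine and C7 is a bare methylene end. C6 stands in the five-membered lactone ring, next to the carbonyl carbon, and C8 is the methylene end of the exocyclic double bond. The ring closes by two new bonds, C7-C8 and C9-C6. In the drawing C5-C4 rises to a double bond, while C7-C5, C4-C9 and C8-C6 each drop to a single bond.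

The forecaster reasoned that the carbonyl would polarise the C8-C6 double bond and leave C8 as the exposed end. It reasoned that C7 would be the more nucleophilic end of partner A. The forecaster expected those two atoms to pair up and give the shorter new bond. The forecaster expected C9-C6 to stay long, because C9 would carry bromine and C6 would become quaternary. Both new bonds should still be long at the transition state, and their two lengths should differ clearly. Partner A should be only partly flattened toward the product ring. The forecaster concluded that the transition state would be early. On the energy, the forecaster judged that the carbonyl would help partner B react. It reasoned that partner A would offer no strong push of electrons. It expected a penalty as well, since two molecules would lose freedom of movement on coming together. It concluded that the free-energy barrier would come from a balance of these three points.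

Now to the optimised structure. It is endo and has a single imaginary frequency of 465i cm-1. The path has a single stage. The first contact to look at joins the two methylene ends. The computed geometry shows C7-C8 at 2.05 Å at the transition state. The forecast of 2.15 Å for C7-C8 came out 0.10 Å too long, which counts as a hit. The second contact joins the bromine-bearing carbon to the ring carbon beside the carbonyl. On that side of the forming ring the computed geometry has C9-C6 at 2.54 Å. The forecast of 2.48 Å for C9-C6 came out 0.06 Å too short, which counts as a hit. For scale, the finished molecule has C7-C8 at 1.54 Å at the product end of the path and C9-C6 at 1.56 Å.

Bond orders give a second reading of the same two contacts. The bond orders are of Wiberg's kind, in the IAO basis and the charges are IAO charges, at B3LYP-D3(BJ)/def2-SVP. The two contacts carry a C7-C8 bond order of 0.47 at the transition state and a C9-C6 bond order of 0.23. Inside partner A the calculation has a C5-C4 bond order of 1.36, a C7-C5 bond order of 1.44 and a C4-C9 bond order of 1.54. Partner B has a C8-C6 bond order of 1.43.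

How far has each new bond come? C7-C8 has made 47% of its change in bond order, and C9-C6 has made 24% of its change in bond order. On average the two forming bonds stand at 35% of their change in bond order. The blind forecast that the transition state would be early holds: this is an early transition state. C7-C8 is further along than C9-C6 at the transition state. Of the stretching of the two forming bonds in the imaginary mode, C7-C8 makes up 74%.

With the geometry settled, the cost remains. What follows is free energy (low modes after Grimme, 1 atm) at ωB97M-V/def2-TZVP on geometries from B3LYP-D3(BJ)/def2-SVP in the gas phase, with each barrier counted from the separated molecules, wherever nothing else is named. Electronic energy comes first: the 18.1 kcal/mol of electronic energy to distort partner A, the 11.7 kcal/mol of electronic energy to distort partner B and the electronic interaction energy of -19.3 kcal/mol between them add up to the barrier of 10.5 kcal/mol in electronic energy above the separated molecules at B3LYP-D3(BJ)/def2-SVP in the gas phase. On the orbital side, the gap from the HOMO of partner B to the LUMO of partner A at B3LYP-D3(BJ)/def2-SVP, 6.1 eV, is larger than the gap from the HOMO of partner A to the LUMO of partner B at B3LYP-D3(BJ)/def2-SVP, 5.0 eV. The step as a whole comes to a reaction energy of -26.5 kcal/mol between the separate, relaxed molecules of the two sides, in free energy (low modes after Grimme, 1 atm) at ωB97M-V/def2-TZVP//B3LYP-D3(BJ)/def2-SVP in the gas phase. For the climb itself, the calculation gives a barrier of 34.0 kcal/mol above the separated molecules, in free energy (low modes after Grimme, 1 atm) at ωB97M-V/def2-TZVP//B3LYP-D3(BJ)/def2-SVP in the gas phase. The blind forecast of 27.5 kcal/mol for the barrier in free energy (low modes after Grimme, 1 atm) above the separated molecules at ωB97M-V/def2-TZVP//B3LYP-D3(BJ)/def2-SVP in the gas phase came out 6.5 kcal/mol too low.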